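Take the step as drawn, `CC[C:7](C)=[C:4]=O.O=[C:1]=[CH:6]Br>>CC[C@@:7]1(C)[C:4](=O)[C@@H:6](Br)[C:1]1=O`, and start with what sits on the reacting atoms. What do you find at C7? An ethyl group and a methyl group, along with a double bond to C4, and C4 has a second double bond, to its oxygen. That molecule, `CCC(C)=C=O`, is ethylmethylketene. And the partner, `O=[C:1]=[CH:6]Br`? It is bromoketene: C6 bears a bromine atom and a hydrogen atom and is double-bonded to C1, and C1 has its own double bond to oxygen.

The step drawn here, read from left to right, is a [2+2] cycloaddition of two ketenes to a cyclobutane-1,3-dione.

Now read across to the right-hand side. You find a single molecule, `CC[C@:7]1(C)[C:1](=O)[C@H:6](Br)[C:4]1=O`, built on a four-membered ring of carbon atoms. Which bonds are new? C7-C1 forms, joining the alkyl-bearing carbon of the first ketene to the central carbon of bromoketene. C4-C6 forms as well, joining the central carbon of the first ketene to the carbon that bears the bromine. And which bonds are gone? You can look for a broken bond and find none between these four atoms. What you find instead is that C7-C4 drops to a single bond, and C6-C1 drops to a single bond too. Where does that leave the two central carbons? C4 and C1 are now ketone carbons. What else does the drawing mark? It gives a defined configuration at C7 and at C6.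

Throughout this class two molecules become one; geometries, harmonic frequencies and energies are all computed at B3LYP-D3(BJ)/def2-SVP in the gas phase; each reaction energy is the difference between the separate, relaxed molecules of the two sides: what the product side has, less what the reactant side has. The electronic reaction energy of this step, -34.5 kcal/mol, becomes -31.3 kcal/mol with zero-point energy: the correction amounts to +3.2 kcal/mol. Every vibration keeps some energy even at absolute zero, its zero-point energy; where two molecules join, part of their translation and rotation turns into new vibrations, which add to the product side's zero-point energy. For the 22,029 computed steps of whatever class in which two molecules become one, the largest with 28 non-hydrogen atoms, the corrections centre on a median of +4.5 kcal/mol, with four in five between +3.4 kcal/mol and +5.6 kcal/mol; for a step whose class is not counted, that gives: electronic reaction energy plus 4.5 kcal/mol, margin 1.1 kcal/mol. That count is mostly of cycloadditions, though, and a whole class of any kind can lie outside its margin. In this one class 52 steps are counted: median correction +3.4 kcal/mol, four fifths of them between +3.2 kcal/mol and +3.7 kcal/mol; this step's own correction lies at the lower end of that range. On a further step of the class the estimate of the reaction energy with zero-point energy is its electronic reaction energy plus 3.4 kcal/mol, give or take 0.3 kcal/mol (how far that range reaches from its median); both margins are on the correction between the two kinds of energy, neither on the level's own error. On this step the coarser rule gives -30.0 kcal/mol against -31.3 kcal/mol computed: 1.3 kcal/mol apart, outside the coarser rule's margin of 1.1 kcal/mol. By the class's median, -34.5 kcal/mol plus 3.4 kcal/mol, the estimate for this step is -31.1 kcal/mol: a gap of 0.2 kcal/mol to the computed -31.3 kcal/mol, inside the class's margin of 0.3 kcal/mol; of the two the class's rule lands nearer.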